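At the reactant end of the path there are two partners: the amine borane `[BH3-][NH3+]` and the carbonyl compound `COCC(=O)c1ccc(Br)cc1`. With labels on the atoms that react, the step as drawn is `[BH3-:6][NH3+:3].COC[C:5](c1ccc(Br)cc1)=[O:7]>>[BH2:6][NH2:3].COC[C@H:5](c1ccc(Br)cc1)[OH:7]`. The step drawn here, read from left to right, is a transfer of two hydrogens from an amine borane to a carbonyl group.

In the amine borane, boron B6 and nitrogen N3 are bonded to each other. B6 carries three hydrogens, one of them H6, and N3 carries three, one of them H3. Boron bears a formal negative charge and nitrogen a formal positive one. In the other partner, carbon C5 is double-bonded to oxygen O7 and also carries a methoxymethyl group and a benzene ring with bromine at the para position.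

The drawing asks for two new bonds, H3-O7 and H6-C5, and for two breaks, H3-N3 and B6-H6. So H3 moves from nitrogen to oxygen and H6 moves from boron to carbon, and C5-O7 drops to a single bond. The two hydrogens come from neighbouring atoms, B6 and N3, and land on neighbouring atoms, C5 and O7. None of these bonds lies in the ring or the methoxymethyl group. In the products as drawn, B6 and N3 carry no formal charge.

Now to the path. What follows is electronic energy at B3LYP-D3(BJ)/def2-SVP in the gas phase wherever nothing else is named, with each barrier counted from the complex of the two partners. Bond orders are Wiberg bond orders in the IAO basis. The atoms to look at are H3 and H6, each with its old and its new partner. 3% into the stretch of the path in which the bonds change, the electronic energy at B3LYP-D3(BJ)/def2-SVP in the gas phase stands at 8.7 kcal/mol above the complex of the two partners; H3-O7 is 1.67 Å long (bond order 0.10), H6-C5 is 2.00 Å long (0.07), H3-N3 is 1.04 Å long (0.79), B6-H6 is 1.23 Å long (0.89).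

Where does the transition state lie? The transition state lies at 37% of the stretch of the path in which the bonds change. How high is it? The climb comes out as a barrier of 14.9 kcal/mol in electronic energy above the complex of the two partners at B3LYP-D3(BJ)/def2-SVP in the gas phase. Beside it stands a barrier of 16.9 kcal/mol in electronic energy above the complex of the two partners at ωB97M-V/def2-TZVP//B3LYP-D3(BJ)/def2-SVP in the gas phase.

How far have the four bonds moved at that point? The four forming and breaking bonds have made 39% of their change in bond order at the transition state, on average: by that measure (under 40% early, over 60% late) it is early; where it lies on the way, in per cent of the stretch, is another measure. And how do the two bonds leaving B6 and N3 stand against each other there? B6-H6 is further along than H3-N3 at the transition state.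

Do the two bonds at H3 change together or one after the other? Along the path H3-O7 and H3-N3 change together. What of the two bonds at H6? H6-C5 is half changed at 39% of the stretch of the path in which the bonds change, and B6-H6 is half changed at 38% of that stretch.

Now H3 and H6 once more, near the close of the stretch. 99% into the stretch of the path in which the bonds change, the electronic energy at B3LYP-D3(BJ)/def2-SVP in the gas phase stands at 4.3 kcal/mol below the complex of the two partners; H3-O7 is 0.97 Å long (bond order 0.80), H6-C5 is 1.11 Å long (0.86), H3-N3 is 1.97 Å long (0.07), B6-H6 is 1.92 Å long (0.07). The point at 99% of that stretch is not the path's end: its energy stands 7.3 kcal/mol above the minimum at the product end of the path. The calculation gives a reaction energy of -11.6 kcal/mol in electronic energy between the minima at the two ends of the path at B3LYP-D3(BJ)/def2-SVP in the gas phase.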